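We start with one pair of structures and two paths leading away from it. On the board go the diene `C/[CH:4]=[CH:2]/[CH:9]=[CH:3]/C` and the aldehyde `C1COC([CH:7]=[O:8])O1`, whose carbonyl carbon C7 is attached to a five-membered ring holding two oxygens. We draw the exo path as `C/[CH:4]=[CH:2]/[CH:9]=[CH:3]/C.C1COC([CH:7]=[O:8])O1>>C[C@H:4]1[CH:2]=[CH:9][C@@H:3](C)[O:8][C@@H:7]1C1OCCO1` and the endo path as `C/[CH:4]=[CH:2]/[CH:9]=[CH:3]/C.C1COC([CH:7]=[O:8])O1>>C[C@H:4]1[CH:2]=[CH:9][C@@H:3](C)[O:8][C@H:7]1C1OCCO1`. The new connections are the same on each: C4-C7 forms and C3-O8 forms, two new bonds. In the old diene chain, C4-C2 drops to a single bond, C9-C3 drops to a single bond and C2-C9 rises to a double bond. In the aldehyde, C7-O8 drops to a single bond. On both paths the reacting atoms form a ring of six atoms at the transition state. What separates the paths is their name, exo or endo, and the products they reach: `C[C@@H:3]1[CH:9]=[CH:2][C@H:4](C)[C@@H:7](C2OCCO2)[O:8]1` on the exo path and `C[C@@H:3]1[CH:9]=[CH:2][C@H:4](C)[C@H:7](C2OCCO2)[O:8]1` on the endo path, which differ in the configuration at C7.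

What is open, then? How long are the two forming bonds at each transition state? What barrier does each path show? And does anything in the two saddle points go along with the gap between those barriers?

One convention goes on the board before we talk about how far bonds have come: charges are IAO charges and bond orders are Wiberg bond orders in the IAO basis, at B3LYP-D3(BJ)/def2-SVP. Let us follow the exo path. The optimised structure there has 2.07 Å for C4-C7 and 2.04 Å for C3-O8 at the exo transition state. Now the endo path, where the calculation shows 2.00 Å for C4-C7 and 2.09 Å for C3-O8 at the endo transition state. Which of the two new bonds has come further on this endo structure? At the endo transition state, C3-O8 is less advanced than C4-C7. And where do the saddle points stand along their paths? The transition state is central in both paths.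

Now we turn to the heights, and we fix the convention for them: the setting, unless another is named: electronic energy, ωB97M-V/def2-TZVP//B3LYP-D3(BJ)/def2-SVP, the gas phase, with a barrier measured from the separated molecules. How high is each barrier? In the calculation, from the endo path to the exo path the barrier in electronic energy above the separated molecules at ωB97M-V/def2-TZVP//B3LYP-D3(BJ)/def2-SVP in the gas phase goes up by 1.1 kcal/mol, from 16.9 kcal/mol to 18.0 kcal/mol. Setting the two paths side by side, the endo path is favoured over the exo path, of the paths computed. Turning to the products, the reaction energy in electronic energy between the separate, relaxed molecules of the two sides at ωB97M-V/def2-TZVP//B3LYP-D3(BJ)/def2-SVP in the gas phase on the endo path, -31.1 kcal/mol, and that on the exo path, -31.1 kcal/mol, are about the same.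

Next we look for what differs between the two saddle points. Across the carbons of the new bonds, the two paths are about the same in the charge on C4, the charge on C3 and the charge on C7, all at the transition state. The atom to ask about next is O8. The charge on O8 at the exo transition state, -0.46 e, is more positive than that at the endo transition state, -0.49 e. For the carbon-oxygen bond being made, C3-O8 at the endo transition state, 2.09 Å, is longer than that bond at the exo transition state, 2.04 Å. For the method that produced the geometries, the barrier in electronic energy above the separated molecules at B3LYP-D3(BJ)/def2-SVP in the gas phase on the endo path, 11.2 kcal/mol, and that on the exo path, 11.9 kcal/mol, are about the same. The carbon-carbon bond is the remaining distance on the board. C4-C7 at the exo transition state, 2.07 Å, is longer than that bond at the endo transition state, 2.00 Å. Does the barrier go along with the C4-C7 distance at the transition state? In this pair the lower barrier in electronic energy above the separated molecules at ωB97M-V/def2-TZVP//B3LYP-D3(BJ)/def2-SVP in the gas phase goes with the shorter C4-C7 distance at the transition state.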